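How close does a forecast made from the structures alone come to the calculation for this step?

Let us begin with what the forecaster could see, and what not. It had the two sides of the reaction, the bonds that change, the level and the medium. It saw no number of the calculation. You can read the same drawing: `CS[C:7]1=[CH:4][C@H:6]2[C:2](=O)[O:5][C@@H:10]1[C:11](C(F)(F)F)=[CH:9]2>>O=[C:2]=[O:5].CS[c:7]1[cH:10][c:11](C(F)(F)F)[cH:9][cH:6][cH:4]1`.

The step drawn here, read from left to right, is a retro-Diels-Alder loss of carbon dioxide from the bicyclic adduct of a 2-pyrone and an alkyne.

Read the left side atom by atom. It holds a six-membered carbon ring. That ring runs through C7, C4, C6, C9, C11 and C10, with double bonds at C4-C7 and C9-C11. C7 carries the methylthio group, and C11 carries the trifluoromethyl group. A bridge spans the ring from C6 to C10: C6 is bonded to the carbonyl carbon C2, C2 to O5, and O5 to C10. Two bonds break, C6-C2 and C10-O5. The bridge leaves as carbon dioxide, and the ring stays behind as a benzene ring bearing both groups.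

From these structures the forecaster reasoned that the products would be very stable. It concluded that the step should release a great deal of energy and that the transition state should be early. Both breaking bonds should then be only somewhat stretched. The forecaster judged the carbon-oxygen bond C10-O5 to be the weaker one. It expected that bond to be stretched further at the transition state than C6-C2. The forecaster thought that the gain from the forming ring would lower the cost of stretching two bonds at once. It guessed its barrier on that reasoning.

Now to the calculation. The path has a single stage, and the saddle point has a single imaginary frequency of 617i cm-1.

Take the carbon-carbon bond of the bridge. The structures have a C6-C2 distance of 1.55 Å at the reactant end of the path and a C6-C2 distance of 1.78 Å at the transition state. The forecast of 1.86 Å for C6-C2 is 0.08 Å longer than the calculated value and counts as a hit.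

The carbon-oxygen bond comes next. Here the structures have a C10-O5 distance of 1.46 Å at the reactant end of the path and a C10-O5 distance of 1.91 Å at the transition state. The forecast of 2.02 Å for C10-O5 is 0.11 Å longer than the calculated value and counts as a hit.

As for the imaginary mode itself, of the stretching of the two breaking bonds in the imaginary mode, C6-C2 makes up 50%.

To put a height on that saddle point, one convention applies: unless something else is named, an energy here is an electronic energy at ωB97M-V/def2-TZVP on geometries from B3LYP-D3(BJ)/def2-SVP in the gas phase, and a barrier is counted from the minimum at the reactant end of the path. Between the two ends of the path stands a -48.3 kcal/mol reaction energy in electronic energy between the minima at the two ends of the path at ωB97M-V/def2-TZVP//B3LYP-D3(BJ)/def2-SVP in the gas phase.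

Now the medium. Going from the gas phase to the SMD (solvation model based on density) continuum model of acetonitrile at B3LYP-D3(BJ)/def2-SVP, in electronic energy, moves the barrier, counted from the minimum at the reactant end of the path, by 0.3 kcal/mol, which counts as about the same. Going from the gas phase to the SMD (solvation model based on density) continuum model of toluene at B3LYP-D3(BJ)/def2-SVP, in electronic energy, moves the barrier, counted from the minimum at the reactant end of the path, by 0.2 kcal/mol, which counts as about the same.

And the functional and the basis set? Keeping the structures of the saddle point and of the minima on both sides as B3LYP-D3(BJ)/def2-SVP gave them, the barrier in electronic energy above the minimum at the reactant end of the path in the gas phase is 16.6 kcal/mol at B3LYP-D3(BJ)/def2-SVP, 20.1 kcal/mol at PBE0-D3(BJ)/def2-SVP, 21.6 kcal/mol at ωB97X-D/def2-SVP, 19.6 kcal/mol at ωB97X-D/def2-TZVP and 20.5 kcal/mol at ωB97M-V/def2-TZVP. The blind forecast of 23.0 kcal/mol for the barrier in electronic energy above the minimum at the reactant end of the path at ωB97M-V/def2-TZVP//B3LYP-D3(BJ)/def2-SVP in the gas phase lies 2.5 kcal/mol over the calculated value.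

That leaves the look of the saddle point. Bond orders are Wiberg bond orders in the IAO basis and charges are IAO charges, at B3LYP-D3(BJ)/def2-SVP. In the optimised structure the two breaking bonds appear as C6-C2 with a bond order of 0.61 at the transition state and C10-O5 with a bond order of 0.46. Around the ring stand C9-C11 with a bond order of 1.65, C4-C7 with a bond order of 1.65 and C11-C10 with a bond order of 1.14. In the departing bridge stands O5-C2 with a bond order of 1.42.

How far have the two breaking bonds come? C6-C2 has made 33% of its change in bond order, and C10-O5 has made 49% of its change in bond order. C10-O5 is further along than C6-C2 at the transition state. On average the two breaking bonds stand at 41% of their change in bond order at the transition state, with a synchronicity of 0.80 at the transition state. The blind forecast that the transition state would be early does not hold: the transition state is central.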